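Question: for the ring closure of `[CH2:2]=[N:5]O[C:3](N)=[O:7]` to `NC12OCN1O2`, follow the bond changes along the reaction path, locate the transition state, and give the barrier.

The atoms that react make up a ring of four: C3, N5, C2 and O7. The labelled reactant is `N[C:3](O[N:5]=[CH2:2])=[O:7]`. In it C3 carries an amino group, a double bond to O7 and a single bond to an oxygen atom, and that oxygen atom is bonded to N5. N5 in turn holds the terminal methylene carbon C2 by a double bond. The labelled product is `N[C:3]12O[N:5]1[CH2:2][O:7]2`. Comparing the two drawings gives the list of changes. C3-N5 forms. C2-O7 forms. C3-O7 drops to a single bond, and C2-N5 drops to a single bond as well. The bridging oxygen between C3 and N5 stays where it is, so the product contains a ring of three atoms made of C3, that oxygen and N5. This small ring shares the C3-N5 edge with the ring of four atoms named above.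

Three things are open. Do the two new bonds close in one go, or one after the other, and if so, which of them comes first? Where on the path does the transition state lie? How high is the barrier?

Two conventions are needed for what comes next. For the bonding, bond orders are Wiberg bond orders in the IAO basis and charges are IAO charges. For the energies, barriers are counted from the minimum at the reactant end of the path; unless something else is named they are given in electronic energy, in the gas phase, at B3LYP-D3(BJ)/def2-SVP.

Now walk the path from the reactant end. The thing to look at is the pair of distances across the ring, from the methylene carbon to the carbonyl oxygen and from the carbonyl carbon to the nitrogen. In the calculation, at 24% of the stretch of the path in which the bonds change the electronic energy at B3LYP-D3(BJ)/def2-SVP in the gas phase is 36.6 kcal/mol above the minimum at the reactant end of the path, with C3-N5 at 2.18 Å (bond order 0.02), C2-O7 at 1.88 Å (0.30).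

The next stop is the top of the energy profile, and the same two contacts are the ones to read there, each with its bond order beside its length. On the computed path, at 70% of that stretch the energy is 55.8 kcal/mol, with C3-N5 at 1.89 Å (bond order 0.32), C2-O7 at 1.50 Å (0.81).

That leaves the position of the saddle point on the path and the sequence of the two closures. As to position, the transition state comes at 70% of the stretch of the path in which the bonds change. As to sequence, along the path C2-O7 changes before C3-N5.

Last comes the height of the climb. The path itself has a barrier in electronic energy above the minimum at the reactant end of the path at B3LYP-D3(BJ)/def2-SVP in the gas phase that comes to 55.8 kcal/mol. A single-point energy on the same geometries yields a barrier in electronic energy above the minimum at the reactant end of the path at ωB97M-V/def2-TZVP//B3LYP-D3(BJ)/def2-SVP in the gas phase that comes to 51.4 kcal/mol.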